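The bonds to be made and broken can be read off the labelled reaction `Fc1cc(ccc1)Cn1c[c:2](c2c(cccc12)COC(=O)c1nc(/C=C\CNC(=O)OC)oc1)[Cl:7].c1cc(F)cc[c:1]1[O-:6]>>c12n(c[c:2](c1c(COC(c1coc(/C=C\CNC(=O)OC)n1)=O)ccc2)[O:6][c:1]1ccc(F)cc1)Cc1cc(F)ccc1.[Cl-:7]`: C2-O6 forms and C2-Cl7 breaks. In kind, the step is an attack by an anionic nucleophile at a halogen-bearing aromatic carbon. In the substrate, Cl7 sits on C2, a carbon of the five-membered ring that also holds the ring nitrogen, although C2 itself is bonded to that nitrogen by no direct bond. In the 4-fluorophenoxide, O6 is bonded to C1 and bears the formal negative charge; on the product side that charge stands on Cl7.

How high is the saddle point between these two sides? And which of the several numbers that can be quoted for it is meant by "the barrier"?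

For what comes next, barriers start from the separated molecules, in gas-phase electronic energy, where nothing else is named. The neural network potential OrbMol v2 gave both geometries and energies. The calculation gives the step an 8.2 kcal/mol barrier above the isolated molecules, in electronic energy. One initial conformer underlies the barrier.

What happens to this figure when the vibrations enter? In the treatment of low modes after Grimme, the entropy of each vibration lies between that of a harmonic oscillator and that of a free rotor, the softer the vibration, the closer to the rotor, while zero-point energy and enthalpy stay harmonic. Free energy of this kind gives the step a 22.8 kcal/mol barrier above the isolated molecules, in free energy (low modes after Grimme, 298 K, 1 atm). Put as a shift, free energy in place of electronic energy raises the barrier counted from the separate molecules by 14.6 kcal/mol.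

From where is the barrier counted? Two partners offer two zeros: the molecules apart, or the two held in one associated unit at a minimum of its own. For the second zero, the calculation shows a 25.2 kcal/mol barrier above the two partners' complex, in electronic energy. Set side by side, the electronic barrier is 17.0 kcal/mol higher from the complex of both partners than from the isolated molecules. Free energy has a 25.7 kcal/mol barrier above the partners' complex, in free energy.

What lies on the far side of the saddle point? The product has O6 bonded to both C1 and C2, and Cl7 stands apart as chloride. The step has a -23.2 kcal/mol reaction energy between the minima at either end, the products lying together as one complex (a count from the complex of the reactants, not from the separated molecules), in electronic energy. The potential was built to copy ωB97M-V with def2-TZVPD. A shift fitted to DFT on like steps lowered the energy of the saddle point by three tenths of a kcal/mol.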